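I start from what is drawn. The reactant is `C/[CH:3]=[CH:6]/[CH2:8][CH2:1]/[CH:4]=[CH:2]/Cl`. A chlorine sits on C2. A methyl group sits on C3. C2 is double-bonded to C4, C3 is double-bonded to C6, and the two methylene carbons C1 and C8 link the two alkene units.

Now the product, `C[C@@H:3]([CH:6]=[CH2:8])[C@@H:2](Cl)[CH:4]=[CH2:1]`. C3 and C2 are joined there, so C3-C2 forms. C8 and C1 are no longer joined, so C8-C1 breaks. C6-C8 rises to a double bond. C1-C4 rises to a double bond. C3-C6 drops to a single bond. C4-C2 drops to a single bond. One bond forms and one bond breaks, in the same step. Both C3 and C2 end as stereocentres, one with the methyl group, one with the chlorine.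

At the saddle point the reacting atoms form a ring of six atoms, and its shape is a chair. The geometries were optimised at B3LYP-D3(BJ)/def2-SVP in the gas phase.

What do I want to know? How high is the barrier? How does the number differ when I go to each other level? What does the dispersion term do to it?

I fix the convention: energies are given in electronic energy at B3LYP-D3(BJ)/def2-SVP in the gas phase, unless something else is named, and a barrier is counted from the reactant at its lowest located minimum.

I begin with the dispersion term. At B3LYP-D3(BJ)/def2-SVP, in electronic energy, the D3(BJ) dispersion term lowers the barrier, counted from the reactant at its lowest located minimum, by 4.9 kcal/mol.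

Next I keep the name and take the other basis set. Going from B3LYP-D3(BJ)/def2-SVP to B3LYP-D3(BJ)/def2-TZVP//B3LYP-D3(BJ)/def2-SVP, in electronic energy in the gas phase, moves the barrier, counted from the reactant at its lowest located minimum, by 0.5 kcal/mol, which counts as about the same.

On to the next name. Going from B3LYP-D3(BJ)/def2-SVP to M06-2X/def2-TZVP//B3LYP-D3(BJ)/def2-SVP, in electronic energy in the gas phase, raises the barrier, counted from the reactant at its lowest located minimum, by 4.4 kcal/mol.

One level remains. Going from B3LYP-D3(BJ)/def2-SVP to ωB97X-D/def2-SVP//B3LYP-D3(BJ)/def2-SVP, in electronic energy in the gas phase, raises the barrier, counted from the reactant at its lowest located minimum, by 7.1 kcal/mol.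

Now the barriers themselves. In the calculation, with the saddle point and the minima on both sides kept as optimised at B3LYP-D3(BJ)/def2-SVP, the barrier in electronic energy above the reactant at its lowest located minimum in the gas phase comes to 33.4 kcal/mol at B3LYP-D3(BJ)/def2-SVP, 38.3 kcal/mol at B3LYP/def2-SVP, 33.9 kcal/mol at B3LYP-D3(BJ)/def2-TZVP, 37.8 kcal/mol at M06-2X/def2-TZVP and 40.6 kcal/mol at ωB97X-D/def2-SVP.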